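How high is the barrier of this step, when people seem to quote several different numbers for it?

Start with the drawing: `Fc1ccccc1[C:3]#[N+:8][S-:1].c1coc([CH:4]=[CH2:2])n1>>Fc1ccccc1[C:3]1=[N:8][S:1][C@@H:4](c2ncco2)[CH2:2]1`. On the left, a fluorophenyl ring sits on C3, and C3 is bonded to N8, which carries S1. The oxazole ring sits on C4, and the other alkene carbon, C2, is a bare methylene end. C3-C2 and S1-C4 are the two bonds that form, C2-C4 drops to a single bond, and C3-N8 drops from a triple to a double bond. The product holds a five-membered ring.

The step drawn here, read from left to right, is a 1,3-dipolar cycloaddition of a nitrile sulfide to an alkene.

What would one expect from these structures before any calculation? For the barrier, the forecaster reasoned that the fluorophenyl group on C3 would delocalize the dipole and add a little to the climb. Partly breaking the oxazole conjugation at C4 should cost some energy too. Against these costs, the forecaster argued that the weak nitrogen-sulfur bond and the polarizable sulfur end would make the dipole reactive. For the overall energy, the forecaster reasoned that pi bonds traded for a carbon-carbon and a carbon-sulfur sigma bond would release energy. It thought a carbon-sulfur bond weaker than a carbon-oxygen bond, and it expected a strongly downhill step all the same.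

Now to the numbers: unless something else is named, an energy here is an electronic energy at ωB97M-V/def2-TZVP on geometries from B3LYP-D3(BJ)/def2-SVP in the gas phase, and a barrier is counted from the separated molecules. The calculation arrives at a 7.1 kcal/mol barrier in electronic energy above the separated molecules at ωB97M-V/def2-TZVP//B3LYP-D3(BJ)/def2-SVP in the gas phase. As for that first figure, the blind forecast of 12.0 kcal/mol for the barrier in electronic energy above the separated molecules at ωB97M-V/def2-TZVP//B3LYP-D3(BJ)/def2-SVP in the gas phase came out 4.9 kcal/mol too high.

The saddle point stays the same in everything below; only the way of counting its energy changes. The first correction brings a 7.9 kcal/mol barrier in electronic energy with zero-point energy above the separated molecules at ωB97M-V/def2-TZVP//B3LYP-D3(BJ)/def2-SVP in the gas phase. The next stop has a 7.6 kcal/mol barrier in enthalpy above the separated molecules at ωB97M-V/def2-TZVP//B3LYP-D3(BJ)/def2-SVP in the gas phase. Then comes a 20.1 kcal/mol barrier in free energy (harmonic, 1 atm) above the separated molecules at ωB97M-V/def2-TZVP//B3LYP-D3(BJ)/def2-SVP in the gas phase. Changing the standard state gives an 18.2 kcal/mol barrier in free energy (harmonic, 1 M) above the separated molecules at ωB97M-V/def2-TZVP//B3LYP-D3(BJ)/def2-SVP in the gas phase.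

The treatment of low modes after Grimme gives each vibration an entropy between that of a harmonic oscillator and that of a free rotor, the softer the vibration the closer to the rotor, and it leaves zero-point energy and enthalpy harmonic. That treatment yields a 21.5 kcal/mol barrier in free energy (low modes after Grimme, 1 atm) above the separated molecules at ωB97M-V/def2-TZVP//B3LYP-D3(BJ)/def2-SVP in the gas phase. Its counterpart for the other standard state is a 19.6 kcal/mol barrier in free energy (low modes after Grimme, 1 M) above the separated molecules at ωB97M-V/def2-TZVP//B3LYP-D3(BJ)/def2-SVP in the gas phase.

Where does the step lead? The path shows a reaction energy of -28.6 kcal/mol in electronic energy between the minima at the two ends of the path at B3LYP-D3(BJ)/def2-SVP in the gas phase. It also shows a reaction energy of -40.2 kcal/mol in electronic energy between the minima at the two ends of the path at ωB97M-V/def2-TZVP//B3LYP-D3(BJ)/def2-SVP in the gas phase. Last comes a reaction energy of -51.1 kcal/mol in electronic energy between the separate, relaxed molecules of the two sides at ωB97M-V/def2-TZVP//B3LYP-D3(BJ)/def2-SVP in the gas phase. The blind forecast of -40.0 kcal/mol for the reaction energy in electronic energy between the separate, relaxed molecules of the two sides at ωB97M-V/def2-TZVP//B3LYP-D3(BJ)/def2-SVP in the gas phase came out 11.1 kcal/mol too high.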